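I read the groups off the drawing: `C[N+:4](=[CH2:2])[N-:6]C(=O)C(F)(F)F.C1CC1[C:5]#[CH:8]>>C[N:4]1[CH2:2][C:5](C2CC2)=[CH:8][N:6]1C(=O)C(F)(F)F`. In `[CH2:2]=[N+:4](C)[N-:6]C(=O)C(F)(F)F`, a trifluoroacetyl group sits on N6 and a methyl group sits on N4. C2 is the methylene end, double-bonded to N4. The alkyne `[CH:8]#[C:5]C1CC1` has its cyclopropyl group on C5, and C8 is the terminal carbon. The other member carries `[CH:8]#[C:5]C(F)(F)F`, with a trifluoromethyl group on C5. Two bonds form, C2-C5 and N6-C8. C2-N4 drops to a single bond, and C5-C8 drops from a triple to a double bond. The product `C[N:4]1[CH2:2][C:5](C2CC2)=[CH:8][N:6]1C(=O)C(F)(F)F` has a five-membered ring. The group on C5 is the one difference, and I note that C5 takes a new bond. The varied group sits directly on a reacting atom.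

The forecaster pictured the dipole as the electron-rich partner. The forecaster reasoned that a trifluoromethyl group would lower the empty orbital of the alkyne and make C8 the electrophilic end. It expected N6 to attack that end. The forecaster thought a cyclopropyl group would raise the alkyne orbitals and direct a nucleophile to C5. The forecaster judged that this would put N6 on the wrong end of the alkyne. The forecaster concluded that the trifluoromethyl member would have the lower barrier, and it guessed a size for the gap.

Unless something else is named, barriers are counted from the separated molecules and given in electronic energy, in the gas phase, at ωB97M-V/def2-TZVP//B3LYP-D3(BJ)/def2-SVP. The blind forecast that the trifluoromethyl member would have the lower barrier holds: the barrier in electronic energy above the separated molecules at ωB97M-V/def2-TZVP//B3LYP-D3(BJ)/def2-SVP in the gas phase for the trifluoromethyl member, 7.7 kcal/mol, is lower than that for the cyclopropyl member, 13.7 kcal/mol. As to the size of the gap, the blind forecast of 3.0 kcal/mol for the gap by which the trifluoromethyl member would lie below the other, both barriers taken in electronic energy above the separated molecules at ωB97M-V/def2-TZVP//B3LYP-D3(BJ)/def2-SVP in the gas phase, came out 3.0 kcal/mol too small. In the calculation, the barrier in electronic energy above the separated molecules at ωB97M-V/def2-TZVP//B3LYP-D3(BJ)/def2-SVP in the gas phase of the cyclopropyl member lies 6.0 kcal/mol above that of the trifluoromethyl member. I check the barriers again: the barrier in electronic energy above the separated molecules at B3LYP-D3(BJ)/def2-SVP in the gas phase for the cyclopropyl member, 8.0 kcal/mol, is higher than that for the trifluoromethyl member, 1.8 kcal/mol.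

Now I go to each transition state and take things one at a time. Charges are IAO charges and bond orders are Wiberg bond orders in the IAO basis, at B3LYP-D3(BJ)/def2-SVP. The transition state is early in both members. The group sits on C5. The bond to ask about now is C2-C5, and I take N6-C8 with it. The two members are about the same in the mean share of their change in bond order that the two forming bonds have made, the charge on C2 and the charge on N6, all at the transition state. In the trifluoromethyl member, at the transition state of the trifluoromethyl member, C2-C5 and N6-C8 are about equally far along. How evenly do the two bonds change? The synchronicity at the transition state of the trifluoromethyl member, 0.91, is larger than that at the transition state of the cyclopropyl member, 0.84.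

Where does each step end? The reaction energy in electronic energy between the separate, relaxed molecules of the two sides at ωB97M-V/def2-TZVP//B3LYP-D3(BJ)/def2-SVP in the gas phase for the cyclopropyl member, -58.0 kcal/mol, is higher than that for the trifluoromethyl member, -65.8 kcal/mol.

I go back to the alkyne carbons. On C5, the atom that bears the group, the charge on C5 at the transition state of the cyclopropyl member, -0.08 e, is more positive than that at the transition state of the trifluoromethyl member, -0.16 e. I move along the alkyne to the terminal carbon. There, the charge on C8 at the transition state of the trifluoromethyl member, -0.10 e, is more positive than that at the transition state of the cyclopropyl member, -0.17 e. Does the charge on C8 go along with the barrier in this pair?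

In this pair the lower barrier in electronic energy above the separated molecules at ωB97M-V/def2-TZVP//B3LYP-D3(BJ)/def2-SVP in the gas phase goes with the less negative charge on C8 at the transition state.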